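`N#Cc1cccc(-c2ccc(-[c:7]3[n:9][s:3][c:8](=O)[o:5]3)o2)c1`

Bonds to track: C7-O5 and S3-C8 break, while C7-N9 and C8-O5 gain bond order, all in this reaction as drawn: `N#Cc1cccc(-c2ccc(-[c:7]3[n:9][s:3][c:8](=O)[o:5]3)o2)c1>>N#Cc1cccc(-c2ccc([C:7]#[N+:9][S-:3])o2)c1.O=[C:8]=[O:5]`.

As drawn, from left to right, this step is a loss of carbon dioxide from a 1,3,4-oxathiazol-2-one to a nitrile sulfide.

Note to self on the reactant, `N#Cc1cccc(-c2ccc(-[c:7]3[n:9][s:3][c:8](=O)[o:5]3)o2)c1`: three rings in a row. At one end sits a benzene ring carrying the cyano group, meta to its link to the furan. The furan is substituted at both carbons next to its oxygen: one carries that benzene ring, the other carries C7. C7 belongs to the five-membered ring, whose members in order are C7, N9, S3, C8 and O5, closing back onto C7. That ring holds two carbons, one nitrogen, one sulfur and one oxygen. C7 has N9 and O5 as ring neighbours and the furan as its one substituent; it bears no hydrogen. C8 sits between S3 and O5 and carries a carbonyl oxygen outside the ring, unlabelled in the drawing. N9 and S3 are neighbours, and their link is there on both sides of the arrow.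

Both breaking bonds are ring bonds, so the ring opens at two places and gives two fragments. One is carbon dioxide: C8-O5 rises to a double bond, and C8 ends up with two double bonds to oxygen. The other is `N#Cc1cccc(-c2ccc([C:7]#[N+:9][S-:3])o2)c1`, with the furan and the benzene ring untouched. New in it is the chain of C7, N9 and S3: C7 has a triple bond to N9, N9 bears a formal positive charge, and S3, now terminal, bears a formal negative charge.

Both barriers are electronic energies in the gas phase, counted from the reactant at its lowest located minimum, on geometries from B3LYP-D3(BJ)/def2-SVP.

At B3LYP-D3(BJ)/def2-SVP this step's barrier is 35.6 kcal/mol, at B3LYP-D3(BJ)/def2-TZVP 35.4 kcal/mol: a move by -0.2 kcal/mol.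

Of its class 97 steps are computed alike: for them that move has a median of -0.6 kcal/mol, and eight of ten lie between -0.8 kcal/mol and -0.3 kcal/mol: this step lies over the upper end of that span.

For a next step of this class computed alike: add the class's median to the barrier at B3LYP-D3(BJ)/def2-SVP and allow for 0.3 kcal/mol: so near the sum came to the barrier at B3LYP-D3(BJ)/def2-TZVP in eight of ten or more of these steps.

This step's own sum, 35.0 kcal/mol, misses its barrier at B3LYP-D3(BJ)/def2-TZVP by 0.4 kcal/mol: more than the allowance. This step's barrier is better taken from ωB97M-V/def2-TZVP, which on the same geometries gives 44.1 kcal/mol.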